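Which bonds change in the step `CC[C:3]#[N+:6][CH2-:8].[CH2:1]=[CH2:5]>>CC[C:3]1=[N:6][CH2:8][CH2:5][CH2:1]1`, and how high is its barrier?

An ethyl group sits on C3 of `[CH2-:8][N+:6]#[C:3]CC`, N6 stands between C3 and C8 with a formal positive charge, and C8 is a methylene end with a formal negative charge. In `[CH2:1]=[CH2:5]`, C1 and C5 are the two methylene ends of one double bond, each bearing only hydrogen. As drawn, from left to right, this step is a 1,3-dipolar cycloaddition of a nitrile ylide to an alkene. Two bonds form: C3-C1 joins the ethyl-bearing carbon to one end of the alkene, and C8-C5 joins the methylene end of the ylide to the other. C1-C5 drops to a single bond. The neutral product `CC[C:3]1=[N:6][CH2:8][CH2:5][CH2:1]1` has a new five-membered ring of C3, N6, C8, C5 and C1; C3 now bears the ethyl group, C1 and a double bond to N6, while C1, C5 and C8 are ring methylene groups.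

Geometries from B3LYP-D3(BJ)/def2-SVP; on them electronic energies in the gas phase, barriers from the separated molecules. The barrier of this step: 5.0 kcal/mol at M06-2X/def2-TZVP; 4.9 kcal/mol at ωB97M-V/def2-TZVP; the move, -0.1 kcal/mol. In its class 250 steps are computed alike, median move -0.2 kcal/mol; eight of ten are found in the span from -0.5 kcal/mol to +0.1 kcal/mol: this step lies inside that span. In the median the class hardly moves, by -0.2 kcal/mol: what matters is the allowance; on a next step computed alike the M06-2X/def2-TZVP barrier and the class's median together estimate the barrier that ωB97M-V/def2-TZVP would give, allowance 0.3 kcal/mol: eight of ten or more of the counted steps lay inside. By themselves this step's two barriers differ by 0.1 kcal/mol; the class's median added gives a sum of 4.8 kcal/mol, 0.1 kcal/mol away: within the allowance. This step is itself among the 250 steps counted.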